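Let us put the step on the board: `O=c1[nH][cH:1][n:5]c2c(-c3cn[nH]c3)c(-c3ccc(F)cc3)sc12.C=C[CH2:9][Br:6]>>C=C[CH2:9][n+:5]1c2c(-c3cn[nH]c3)c(-c3ccc(F)cc3)sc2c(=O)[nH][cH:1]1.[Br-:6]`. N5-C9 is the bond we have to make, and C9-Br6 is the bond we have to break. In the substrate N5 is bonded to C1 and bears no hydrogen; in the allyl bromide C9 is the methylene carbon that holds Br6. On the right-hand side N5 bears a formal positive charge, C9 is bonded to it, and Br6 stands apart as bromide with a formal negative charge. As drawn, the step is a halide displacement at carbon by a pyridine-type nitrogen. We have one saddle point between these two sides, and we ask about it plainly. How high is it? Which kind of energy do we mean when we quote its barrier? And from which zero do we count?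

Let us name our terms: gas-phase electronic energy is meant, measured from the isolated molecules, save where noted. Both energies and geometries were taken from a neural network potential, OrbMol v2. We begin with the plainest number: this step has a 27.8 kcal/mol barrier in electronic energy above the separated molecules. The barrier comes from one starting conformer.

Now we turn from the bare electronic energy to free energy, and we look at what goes into it. The treatment of low modes after Grimme places the entropy of each vibration between that of a harmonic oscillator and that of a free rotor, closer to the rotor the softer the vibration, while zero-point energy and enthalpy stay harmonic. In free energy (298 K, 1 atm, Grimme's treatment of low modes), the barrier counted from the separate molecules is 14.3 kcal/mol above its value in electronic energy. The same saddle point now has a 42.1 kcal/mol barrier in free energy above the separated molecules.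

Then comes our last question: with two partners on the left-hand side, from where is the barrier counted? The electronic barrier is 6.8 kcal/mol higher from the complex of both partners than from the separated molecules. On the board we write a 34.6 kcal/mol barrier in electronic energy above the complex of the two partners. Beside it we write a 36.0 kcal/mol barrier in free energy above the partners' complex. The potential imitates ωB97M-V in def2-TZVPD.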